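The bonds to be made and broken can be read from the reaction as drawn, `C/[CH:8]=[CH:7]/[CH+][C:4](Cl)=[CH2:1]>>C[C@H:8]1[CH2:1][C+:4](Cl)C=[CH:7]1`. The step drawn here, read from left to right, is a 4 pi electrocyclic ring closure of a pentadienyl cation. One bond has to be made, C1-C8, and two double bonds have to give way: C1-C4 drops to a single bond, and C7-C8 drops to a single bond. The reactant is an open chain of five carbons with a positive charge. It runs from the methylene end C1 through C4, an unlabelled methine carbon and C7 to C8. C1 bears two hydrogens and is doubly bonded to C4. C4 carries the chlorine atom and is singly bonded to the methine carbon, which bears one hydrogen and the formal positive charge. That carbon is singly bonded to C7, which bears one hydrogen and is doubly bonded to C8. C8 carries a methyl group and one hydrogen, and the double bond between C7 and C8 is drawn trans. The two ends of the chain are C1 and C8, so these are the atoms that have to meet. The chlorine stands on an inner atom of the chain and the methyl group on a terminus. The product is a five-membered ring of C1, C4, the former methine carbon, C7 and C8, closed by the new C1-C8 bond. In it C1 is a ring methylene, and C8 is a stereocentre, drawn with one configuration, that bears the methyl group and one hydrogen. C4 now bears the chlorine and the formal positive charge, and the double bond of the ring joins C7 to the former methine carbon. The geometries come from B3LYP-D3(BJ)/def2-SVP; the barriers, electronic energies in the gas phase, count from the reactant at its lowest located minimum. Between M06-2X/def2-TZVP and ωB97M-V/def2-TZVP this step's barrier moves by -1.3 kcal/mol: from 12.7 kcal/mol to 11.4 kcal/mol. Its class, 188 steps computed alike, has a median of -1.2 kcal/mol for that change, with eight of ten from -1.7 kcal/mol to -0.8 kcal/mol: this step lies inside that span. In eight of ten or more of these steps the class's median, added to the barrier at M06-2X/def2-TZVP, gave the barrier at ωB97M-V/def2-TZVP to within 0.5 kcal/mol: on a next step of the class computed alike allow for that much. For this step too the sum came within the allowance: 11.5 kcal/mol, 0.1 kcal/mol from its barrier at ωB97M-V/def2-TZVP; taken as it is, the barrier at M06-2X/def2-TZVP misses that at ωB97M-V/def2-TZVP by 1.3 kcal/mol; this step is one of the 188 steps counted.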